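`C/[N:2]=[N+:8](\C)[N-:3]C(=O)C(F)(F)F.N#CC[CH:6]=[CH2:7]>>C[N:2]1[N:8](C)[N:3](C(=O)C(F)(F)F)[C@@H:6](CC#N)[CH2:7]1`

`C/[N:2]=[N+:8](\C)[N-:3]C(=O)C(F)(F)F.C[CH:6]=[CH2:7]>>C[N:2]1[N:8](C)[N:3](C(=O)C(F)(F)F)[C@@H:6](C)[CH2:7]1`

Taken from left to right as drawn, the one reaction is a 1,3-dipolar cycloaddition of an azimine to an alkene and so is the other.

A single group separates the two reactions: the cyanomethyl member has a cyanomethyl group on C6 where the methyl member has a methyl group. On the left-hand side of each stands the same azimine, a chain of three nitrogens, N2, N8 and N3, with a methyl group on N2, a methyl group on N8 and a trifluoroacetyl group on N3. The drawing places a double bond at N2-N8, a formal positive charge on N8 and a formal negative charge on N3. Beside the azimine stands the alkene of that member, with a double bond at C7-C6; C7 is the terminal methylene and C6 is the carbon that bears the group. On the right-hand side of each stands one molecule, a five-membered ring of N2, N8, N3, C6 and C7. This ring has two new bonds, N2-C7 and N3-C6. N2-N8 drops to a single bond, C7-C6 drops to a single bond, and the formal charges are gone. The changed group sits on C6 on both sides, and C6 is an atom whose bonds change: an alkene carbon on the left, a ring carbon bonded to N3 and C7 on the right. In the cyanomethyl member, a methylene joins the cyano group to C6, which places the cyano group one atom removed from C6.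

One definition serves both members: right-hand side less left-hand side, taken between the separate, relaxed molecules of the two sides; structures are not part of the comparison: reactants and products are those of B3LYP-D3(BJ)/def2-SVP, and so are the harmonic frequencies; the level B3LYP-D3(BJ)/def2-SVP and the gas phase are common to the four reaction energies; lower means further towards the negative; at 1.0 kcal/mol or less apart, two reaction energies are too close to call; in the zero-point-corrected energy each molecule's electronic energy is raised by the zero-point energy of its harmonic vibrations.

The reaction energies in electronic energy are -47.3 kcal/mol (the cyanomethyl member) and -49.9 kcal/mol (the methyl member): the methyl member is lower in reaction energy by 2.6 kcal/mol.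

The cyanomethyl member's reaction energy in the zero-point-corrected energy amounts to -42.5 kcal/mol, the methyl member's to -44.8 kcal/mol: a difference of 2.3 kcal/mol, and the methyl member lies lower.

Run the methyl member's reaction forwards and the cyanomethyl member's backwards, on paper: the energy of that exchange is the methyl member's reaction energy less the cyanomethyl member's.

The cyanomethyl member's reaction energy shifts by +4.8 kcal/mol between electronic energy and the zero-point-corrected energy; the methyl member's shifts by +5.1 kcal/mol; with its sign, the difference is -2.6 kcal/mol before and -2.3 kcal/mol after the change, 0.3 kcal/mol apart.

The count for this class covers 289 pairs built from 214 reactions: one reaction energy shifts by 4.7 kcal/mol and a pair's difference by 0.2 kcal/mol (median sizes); in eight pairs out of ten the difference changes by 0.5 kcal/mol at most; ranking is possible in electronic energy for 224 pairs: in the zero-point-corrected energy the ranking comes out the same in 217, opposite in none, too close to call in 7; this pair is part of that count.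

Looking ahead to the next pair of this class, estimate the difference in the zero-point-corrected energy by the one in electronic energy; eight times out of ten the two lie within 0.5 kcal/mol; of the 224 ranked pairs the ranking survives in 217; one reaction energy alone shifts by 4.7 kcal/mol in the median, at least double the 0.2 kcal/mol of a difference; the accuracy of the harmonic treatment is not what these counts test.

In this pair the difference changes by 0.3 kcal/mol, within the rule's 0.5 kcal/mol; in electronic energy as in the zero-point-corrected energy, the lower reaction energy belongs to the methyl member.

How often such an estimate holds was counted on some computed cases of the class; for further cases it may hold less often.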